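`C[C:6](=O)[C@H:7](C#N)[CH3:8]`

Notes to self on this one. The ring to keep in mind: at the saddle point the reacting atoms C6, C7, C8 and H8 form a ring of four atoms, and every bond that changes lies in it. The step as drawn: `C[C:6](=O)[C@H:7](C#N)[CH3:8]>>N#C[CH:7]=[CH2:8].C[CH:6]=O`. What changes in this step is this: a carbon-hydrogen bond forms, a carbon-carbon bond breaks, a carbon-hydrogen bond breaks and a carbon-carbon single bond becomes a double bond; the class of this step holds steps that start from one molecule, taken from two public data sets and computed anew, that share one pattern of such changes with it. Of a structure only the changing bonds, and which of them have an atom in common, decide on membership; 10 non-hydrogen atoms is the largest member's size.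

The reactant, `C[C:6](=O)[C@@H:7]([CH3:8])C#N`, is a ketone and a nitrile in one open chain. C6 is the carbonyl carbon: it bears the oxygen through a double bond, a methyl group, and C7. C7 is the stereocentre of the drawing, with one hydrogen, the cyano group, C6 and C8 on it. C8 is a methyl carbon, and H8 is one of its three hydrogens. Two bonds break: C8-H8 and C7-C6. One bond forms: C6-H8. H8 starts on C8 and ends on C6, two carbons that share C7 as their neighbour. C8-C7 rises to a double bond. The one chain splits into two molecules. They are `[CH2:8]=[CH:7]C#N`, acrylonitrile, whose new double bond joins C7, now bearing one hydrogen and the cyano group, to C8, now bearing two hydrogens; and `C[CH:6]=O`, acetaldehyde, whose carbonyl carbon C6 now bears the former H8 in the place of C7. The drawn stereocentre at C7 is gone.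

The two barriers are taken from the minimum at the reactant end of the path; one level serves throughout, B3LYP-D3(BJ)/def2-SVP, for geometries and harmonic frequencies too; free energies are for an ideal gas at 1 atm, 298.15 K; in this class one molecule passes through the saddle point. The Gibbs free energy of activation is the electronic barrier plus the changes in zero-point energy and thermal enthalpy, plus the entropy term, which is minus the temperature times the change in entropy. -2.3 kcal/mol: that is the correction of this step, whose barrier is 76.7 kcal/mol in electronic energy and 74.4 kcal/mol in free energy. Four in five of 270 counted steps of the class show a correction from -6.1 kcal/mol to -2.0 kcal/mol, median -3.1 kcal/mol; this step's correction lies inside that range. A margin of 3.0 kcal/mol around the electronic barrier less 3.1 kcal/mol took in at least four in five of these steps: keep it for a further step. The rule's answer for this step is 73.6 kcal/mol, the calculated barrier 74.4 kcal/mol; they part by 0.8 kcal/mol: inside the margin.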